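`C/[N:3]=[CH:6]/[O:7][C:9](=O)c1ccccc1>>C[N:3]([CH:6]=[O:7])[C:9](=O)c1ccccc1`

`C/[N:3]=[CH:6]/[O:7][C:9](=O)C1CCCC1>>C[N:3]([CH:6]=[O:7])[C:9](=O)C1CCCC1`

As drawn, from left to right, either reaction is a Mumm rearrangement.

What stays the same in the phenyl member and the cyclopentyl member is the chain of reacting atoms N3, C6, O7 and C9. N3 bears a methyl group and is joined to C6 by a double bond. C6 bears one hydrogen and a single bond to O7, and O7 is bonded to C9, a carbonyl carbon. Each reactant is therefore an imidate whose oxygen O7 carries an acyl group. In each reaction, N3-C9 forms and O7-C9 breaks, which transfers the acyl group from oxygen to nitrogen. C6-O7 rises to a double bond and C6-N3 drops to a single bond. The one group that is changed is the group on C9: a six-membered phenyl ring in the phenyl member, and a five-membered saturated carbon ring, attached through one ring carbon, in the cyclopentyl member. This group sits directly on C9, an atom that gains one bond and loses another. The products are imides. In each, N3 bears the methyl group, a formyl group made up of C6 and O7, and the acyl group built on C9: benzoyl in the phenyl member, cyclopentanecarbonyl in the cyclopentyl member.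

The numbers compared are barriers at B3LYP-D3(BJ)/def2-SVP in the gas phase; both members' barriers are counted from the reactant at its lowest located minimum; each structure is optimised at B3LYP-D3(BJ)/def2-SVP, and the harmonic frequencies are computed on it at the same level; which barrier is the lower is said only for gaps over 1.0 kcal/mol; a free energy here means 298.15 K and an ideal gas at 1 atm for every molecule. In electronic energy, the phenyl member has a barrier of 22.7 kcal/mol and the cyclopentyl member one of 19.2 kcal/mol; between the two lies a gap of 3.5 kcal/mol, the cyclopentyl member being the lower. For the phenyl member the barrier in free energy is 22.3 kcal/mol, for the cyclopentyl member it is 19.6 kcal/mol: the two lie 2.7 kcal/mol apart, and the cyclopentyl member has the lower barrier. The phenyl member's barrier moves by -0.4 kcal/mol from electronic energy to free energy, the cyclopentyl member's by +0.4 kcal/mol; the gap, the cyclopentyl member's barrier less the phenyl member's, goes from -3.5 kcal/mol to -2.7 kcal/mol: a move of 0.8 kcal/mol. For the 141 pairs counted in this class, which 117 reactions make up, the same change of the kind of energy moves a barrier by 0.3 kcal/mol in the median and a pair's gap by 0.3 kcal/mol, sizes without sign; eight of ten gaps move by 0.6 kcal/mol or less; the order that is called in electronic energy, in 74 pairs, stands in free energy in 69, is turned round in none and is too close to call in 5; this pair is among those counted. If a further pair of this class is in question, the estimate of the gap in free energy is the gap in electronic energy, to within 0.6 kcal/mol in eight cases of ten; a single barrier moves no further here than a gap: 0.3 kcal/mol in the median against 0.3 kcal/mol; none of these numbers says how accurate the harmonic treatment is. For this pair the gap's move is 0.8 kcal/mol: beyond the 0.6 kcal/mol that covers eight cases of ten; the pair's order holds: the cyclopentyl member has the lower barrier in electronic energy and in free energy.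

How often such an estimate holds was counted on some computed cases of the class; for further cases it may hold less often.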